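How high is the barrier when this nitrile sulfide meets the methoxy alkyne, and which atoms take part?

Start with the drawing: `Fc1ccccc1[C:7]#[N+:1][S-:3].CO[C:8]#[C:6]C>>CO[c:8]1[s:3][n:1][c:7](-c2ccccc2F)[c:6]1C`. On the left, C7 carries a phenyl ring with a fluorine on the ortho carbon, the ring position next to the carbon joined to C7. C7 is triply bonded to N1, which bears a formal positive charge. N1 is joined to S3, which bears a formal negative charge and has no other neighbour. The second reactant has a carbon-carbon triple bond, C6-C8. C8 carries a methoxy group through its oxygen, and C6 carries a methyl group. Neither alkyne carbon has a hydrogen.

Now look at the right side. Every atom of both reactants is still there, and the formal charges are gone. The product holds a five-membered ring with one sulfur, one nitrogen and three carbons. Going round it, the atoms run S3, N1, C7, C6, C8, and C8 closes back onto S3. So the two ends of the chain C7, N1, S3 have each found one end of the alkyne. The drawing pairs S3 with the methoxy carbon and C7 with the methyl carbon. The methoxy group therefore stands next to the sulfur, and the methyl group stands next to the carbon with the fluorophenyl ring. That aryl ring stays a spectator as drawn, and its fluorine stays where it was.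

So how high is the pass between these two sides?

Energies are electronic, at B3LYP-D3(BJ)/def2-SVP; the barrier is counted from the complex of the two partners; each number in a solvent rests on single points at the gas-phase geometries and is set against the gas phase; 0.5 kcal/mol or less counts as about the same. For this pairing of atoms, the calculation finds a barrier of 19.2 kcal/mol in the gas phase.

Acetonitrile lowers the barrier by 0.3 kcal/mol in the conductor-like model and lowers it by 0.2 kcal/mol in SMD: both count as about the same as in the gas phase. Toluene lowers the barrier by 0.1 kcal/mol in the conductor-like model and raises it by 0.2 kcal/mol in SMD: both count as about the same as in the gas phase.

Of the two new bonds, C7-C6 joins carbon to carbon, and S3-C8 joins sulfur to carbon.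

In the conductor-like model the barrier comes out about the same in acetonitrile and in toluene: 0.2 kcal/mol apart. By charge is meant the IAO charge.

The labelled atoms are C7, N1 and S3 of the nitrile sulfide chain and C6 and C8 of the alkyne; at them the new bonds C7-C6 and S3-C8 form, and C7-N1 and C6-C8 give up bond order.

Signs aside, the labelled atoms bear about as much charge at the transition state as at the reactant end of the path. Take 100 steps computed alike whose labelled atoms bear about as much charge, signs aside, at the transition state: acetonitrile in the conductor-like model lowers the barrier in 46 of them, leaves it about the same in 36 and raises it in 18; this step is among the 36 with about the same barrier; in SMD acetonitrile leaves this step's barrier about the same.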